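The structures come first: `c1(onc2c1ccc[n:3]2)NCC(=O)Nc1c(c2CCCCc2s1)C#N.[CH3:6][Cl:4]>>C1CCc2c(C1)sc(NC(CNc1c3c(no1)[n+:3]([CH3:6])ccc3)=O)c2C#N.[Cl-:4]`. On the left, N3 is a ring nitrogen with no hydrogen and no charge. Its two ring neighbours are a carbon bearing hydrogen and a fusion carbon that also carries the isoxazole nitrogen. C6 is a methyl carbon, and its one other heavy neighbour is Cl4. The cyano group, the amide and the thiophene ring lie on the side chain that leaves the isoxazole ring through its amino nitrogen. Two bonds change: N3-C6 forms and C6-Cl4 breaks. In the product, N3 carries a positive charge and Cl4 stands as chloride.

The change drawn is a displacement of halide from an alkyl halide by a pyridine-type ring nitrogen.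

What could be foreseen from the drawing alone? The forecaster reasoned that separating charge would be costly, since only the substrate itself could stabilise the ion pair. The forecaster thought the fused isoxazole ring would withdraw electron density from N3. It expected the amino group on that ring to offset this in part. With a weak nucleophile and a costly ion pair, the transition state should be late. The forecaster expected C6-Cl4 to be stretched beyond its normal length. It expected N3-C6 to be fairly short at that point.

Those are claims, and each needs a number. How long is the breaking bond? A length means little without a reference, and the computation returns C6-Cl4 of length 1.79 Å in the path's first minimum. Against that stands a C6-Cl4 distance of 2.41 Å at the saddle. The forecast of 2.40 Å for C6-Cl4 lay 0.01 Å too short.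

And the forming bond? For N3-C6 the reference is an N3-C6 distance of 1.47 Å at the path's end. Beside it stands an N3-C6 distance of 1.84 Å at the saddle. The guess of 1.97 Å for N3-C6 ended up 0.13 Å too long.

What angle do the three reacting atoms make? The computed structure shows an angle N3-C6-Cl4 of 177° at the saddle.

Lengths of two different bonds are hard to compare directly. The charges and the Wiberg bond orders stem from GFN2-xTB. How far has each bond changed? The computed structure carries N3-C6 with a bond order of 0.54 at the transition state and C6-Cl4 with a bond order of 0.36.

Which partner supplies the electrons? The substrate has given up charge at the saddle point, and the chloromethane has taken up charge at the saddle point.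

One question remains: how high is the step?

Behind energies and structures stands a neural network potential named OrbMol v2.

The zero is the two partners' complex, in gas-phase free energy (Grimme's treatment of low modes, 298 K, 1 atm), save where noted. The climb comes out as a barrier of 38.0 kcal/mol. The blind guess of 33.0 kcal/mol for the barrier ended up 5.0 kcal/mol too low. The path began from one initial conformer. The potential was fitted to ωB97M-V/def2-TZVPD.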